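What sits on and beside the reacting atoms in `O=[N+]([O-])[C:4]1=[C:11](C(F)(F)F)[C@@H:1]2[C:5](Cl)=[CH:3][C@H:6]1[CH2:9][CH2:8]2>>O=[N+]([O-])[c:4]1[cH:6][cH:3][c:5](Cl)[cH:1][c:11]1C(F)(F)F.[CH2:8]=[CH2:9]`? The bonds to be cut run from the bridgeheads C1 and C6 into the two-carbon bridge of C8 and C9, and each bridgehead carries one hydrogen. C1 has as ring neighbours C5, which bears the chlorine, and C11, which bears the trifluoromethyl group. C6 has as ring neighbours C4, which bears the nitro group, and C3, which bears a hydrogen. Both bridge carbons are methylene groups.

As drawn, from left to right, this step is a retro-Diels-Alder loss of an alkene from a bicyclooctadiene to an arene.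

Which bonds change as drawn? C1-C8 and C6-C9 break. C8-C9 rises to a double bond. The two bridge carbons leave as `C=C`. The six-membered ring of C1, C5, C3, C6, C4 and C11 remains as `O=[N+]([O-])c1ccc(Cl)cc1C(F)(F)F`. Each of the three groups keeps its carbon.

How high is the barrier to this loss of the bridge? The saddle point and the minima on both sides were optimised at B3LYP-D3(BJ)/def2-SVP. Here the level is B3LYP-D3(BJ)/def2-SVP in the gas phase, energies are told in electronic energy and a barrier is measured from the reactant at its lowest located minimum, save where something else is named. For the step as drawn, the calculation arrives at a barrier that comes to 28.9 kcal/mol in electronic energy above the reactant at its lowest located minimum at B3LYP-D3(BJ)/def2-SVP in the gas phase.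

What do other levels give for the same structures? Take B3LYP/6-31G(d) next. A single point on those geometries leads to a barrier that comes to 30.0 kcal/mol in electronic energy above the reactant at its lowest located minimum at B3LYP/6-31G(d)//B3LYP-D3(BJ)/def2-SVP in the gas phase. Then comes ωB97X-D/def2-SVP. Here the step has a barrier that comes to 37.8 kcal/mol in electronic energy above the reactant at its lowest located minimum at ωB97X-D/def2-SVP//B3LYP-D3(BJ)/def2-SVP in the gas phase.

What of the balance between `O=[N+]([O-])C1=C(C(F)(F)F)[C@H]2CC[C@@H]1C=C2Cl` and its two products? The calculation assigns the step a 3.2 kcal/mol reaction energy in electronic energy between the separate, relaxed molecules of the two sides at B3LYP-D3(BJ)/def2-SVP in the gas phase. The next single point brings a -4.4 kcal/mol reaction energy in electronic energy between the separate, relaxed molecules of the two sides at B3LYP/6-31G(d)//B3LYP-D3(BJ)/def2-SVP in the gas phase. The remaining one brings a 10.6 kcal/mol reaction energy in electronic energy between the separate, relaxed molecules of the two sides at ωB97X-D/def2-SVP//B3LYP-D3(BJ)/def2-SVP in the gas phase.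

How far does each single point stand from the barrier at the level of the geometry? Take the levels in the same order. Going from B3LYP-D3(BJ)/def2-SVP to B3LYP/6-31G(d)//B3LYP-D3(BJ)/def2-SVP, in electronic energy in the gas phase, raises the barrier, counted from the reactant at its lowest located minimum, by 1.1 kcal/mol. Last in that order, going from B3LYP-D3(BJ)/def2-SVP to ωB97X-D/def2-SVP//B3LYP-D3(BJ)/def2-SVP, in electronic energy in the gas phase, raises the barrier, counted from the reactant at its lowest located minimum, by 8.9 kcal/mol.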